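Start with what is drawn: `COCC[S:2]C.C/C=C/[CH2:4][Cl:9]>>C/C=C/[CH2:4][S@+:2](C)CCOC.[Cl-:9]`. S2 carries a methyl group and a two-carbon chain that ends in a methoxy group. C4 is a methylene carbon; it bears Cl9 and stands next to a carbon-carbon double bond, drawn trans. The S2-C4 bond forms and the C4-Cl9 bond breaks. Two neutral molecules go in, and a sulfonium cation and a chloride anion come out. The step drawn here, read from left to right, is a bimolecular alkylation of a sulfide by an alkyl halide to a sulfonium salt.

What may be assumed before any energy is known? The forecaster reasoned that the double bond next to C4 would spread the partial positive charge at the transition state. It expected a barrier under that of an ordinary primary alkyl chloride. The forecaster judged chloride a good enough leaving group. The forecaster thought the ether oxygen too remote to take part. The forecaster pictured the sulfide as a soft nucleophile suited to a soft allylic carbon. The forecaster inferred a barrier of the kind met in sulfide alkylations by allylic chlorides in a polar solvent. The forecaster assumed that the polar continuum would stabilise the separated ions. It expected the reaction to lie on the downhill side of thermoneutral.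

A sceptic wants the height of the saddle point, and wants to know what that height is measured in. What follows is electronic energy at ωB97M-V/def2-TZVP on geometries from B3LYP-D3(BJ)/ma-def2-SVP (with p functions on hydrogen) in a conductor-like polarizable continuum model of acetonitrile wherever nothing else is named, with each barrier counted from the separated molecules; the geometries were optimised in that medium too. The calculation finds a 16.1 kcal/mol barrier in electronic energy above the separated molecules at ωB97M-V/def2-TZVP//B3LYP-D3(BJ)/ma-def2-SVP (with p functions on hydrogen) in a conductor-like polarizable continuum model of acetonitrile. The blind forecast of 17.0 kcal/mol for the barrier in electronic energy above the separated molecules at ωB97M-V/def2-TZVP//B3LYP-D3(BJ)/ma-def2-SVP (with p functions on hydrogen) in a conductor-like polarizable continuum model of acetonitrile lies 0.9 kcal/mol over the calculated value and counts as a hit.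

Is a bare electronic energy the barrier that the molecules meet? Vibrations have yet to enter. With zero-point energy the count comes to a 16.1 kcal/mol barrier in electronic energy with zero-point energy above the separated molecules at ωB97M-V/def2-TZVP//B3LYP-D3(BJ)/ma-def2-SVP (with p functions on hydrogen) in a conductor-like polarizable continuum model of acetonitrile. Next stands a 16.4 kcal/mol barrier in enthalpy above the separated molecules at ωB97M-V/def2-TZVP//B3LYP-D3(BJ)/ma-def2-SVP (with p functions on hydrogen) in a conductor-like polarizable continuum model of acetonitrile. The quantity that goes into a rate is the difference between the saddle point and the starting point of the count, with all thermal motion counted in at a fixed temperature. The computed climb here is a 27.0 kcal/mol barrier in free energy (harmonic, 1 atm) above the separated molecules at ωB97M-V/def2-TZVP//B3LYP-D3(BJ)/ma-def2-SVP (with p functions on hydrogen) in a conductor-like polarizable continuum model of acetonitrile.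

How much hangs on the low modes? Their treatment brings a 28.5 kcal/mol barrier in free energy (low modes after Grimme, 1 atm) above the separated molecules at ωB97M-V/def2-TZVP//B3LYP-D3(BJ)/ma-def2-SVP (with p functions on hydrogen) in a conductor-like polarizable continuum model of acetonitrile. And how much hangs on the standard state? The harmonic route then brings a 25.1 kcal/mol barrier in free energy (harmonic, 1 M) above the separated molecules at ωB97M-V/def2-TZVP//B3LYP-D3(BJ)/ma-def2-SVP (with p functions on hydrogen) in a conductor-like polarizable continuum model of acetonitrile. The other route brings a 26.6 kcal/mol barrier in free energy (low modes after Grimme, 1 M) above the separated molecules at ωB97M-V/def2-TZVP//B3LYP-D3(BJ)/ma-def2-SVP (with p functions on hydrogen) in a conductor-like polarizable continuum model of acetonitrile.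

One more question remains: from where is the climb counted? The two partners also form a complex, a minimum at the reactant end of the path. That complex carries a 19.1 kcal/mol barrier in electronic energy above the complex of the two partners at ωB97M-V/def2-TZVP//B3LYP-D3(BJ)/ma-def2-SVP (with p functions on hydrogen) in a conductor-like polarizable continuum model of acetonitrile. It also carries a 20.6 kcal/mol barrier in free energy (harmonic, 1 atm) above the complex of the two partners at ωB97M-V/def2-TZVP//B3LYP-D3(BJ)/ma-def2-SVP (with p functions on hydrogen) in a conductor-like polarizable continuum model of acetonitrile.

The geometries have a functional and a basis of their own, and the gap between the two zeros can be asked about there too. Counted from the complex of the two partners the barrier in electronic energy at B3LYP-D3(BJ)/ma-def2-SVP (with p functions on hydrogen) in a conductor-like polarizable continuum model of acetonitrile is 4.0 kcal/mol higher than counted from the separated molecules. The depth of the complex is no sharp number here: in a double-zeta basis close partners borrow each other's basis functions, and that lowers both the complex and the transition state by a few kcal/mol against the separated molecules.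

Where does the step lead, once the saddle point is passed? The step shows a reaction energy in electronic energy between the separate, relaxed molecules of the two sides at ωB97M-V/def2-TZVP//B3LYP-D3(BJ)/ma-def2-SVP (with p functions on hydrogen) in a conductor-like polarizable continuum model of acetonitrile that comes to -2.6 kcal/mol. The blind forecast of -6.0 kcal/mol for the reaction energy in electronic energy between the separate, relaxed molecules of the two sides at ωB97M-V/def2-TZVP//B3LYP-D3(BJ)/ma-def2-SVP (with p functions on hydrogen) in a conductor-like polarizable continuum model of acetonitrile lies 3.4 kcal/mol under the calculated value. The path shows a reaction energy in electronic energy between the minima at the two ends of the path at ωB97M-V/def2-TZVP//B3LYP-D3(BJ)/ma-def2-SVP (with p functions on hydrogen) in a conductor-like polarizable continuum model of acetonitrile that comes to -7.1 kcal/mol. The same path has a reaction energy in electronic energy between the minima at the two ends of the path at B3LYP-D3(BJ)/ma-def2-SVP (with p functions on hydrogen) in a conductor-like polarizable continuum model of acetonitrile that comes to -10.5 kcal/mol.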